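In `N/[CH:2]=[CH:6]\C[C:8](=O)[O:5]O>>N[CH:2]([O:5]O)[CH:6]1C[C:8]1=O`, C8-C6 forms, C2-O5 forms and C8-O5 breaks.
The class of this step gathers steps that start from one molecule, drawn from a public data set and recomputed alike, in each of which, as here, a carbon-carbon bond forms, a carbon-oxygen bond forms, a carbon-oxygen bond breaks and a carbon-carbon double bond becomes a single bond.
The sorting looks at the changing bonds and at which of them share an atom, at nothing beyond in the molecule; the members hold up to 10 non-hydrogen atoms.

The reactant is an open chain of four carbons with two functional ends: an enamine at one and a peroxy acid at the other. C2 carries the amino group and one hydrogen and is joined to C6 by the double bond. C6 carries one hydrogen and a methylene group, drawn cis to the amino group across that double bond. The methylene group joins C6 to C8, the carbonyl carbon of the peroxy acid. C8 bears the carbonyl oxygen and O5, and O5 bears the hydroxyl group of the peroxy acid.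

O5 with its hydroxyl group ends up on C2, and C2-C6 drops to a single bond. The product holds a three-membered ring of C6, the methylene carbon and C8, a cyclopropanone with its carbonyl at C8. C2 stands outside that ring as a substituent on C6 and bears the amino group, one hydrogen and the hydroperoxy group through O5.

Gas phase, electronic energies, barriers from the minimum at the reactant end of the path; the geometries come from B3LYP-D3(BJ)/def2-SVP.
64.9 kcal/mol at B3LYP-D3(BJ)/def2-SVP, 65.9 kcal/mol at ωB97M-V/def2-TZVP: this step's barrier moves by +1.0 kcal/mol between the two.
The 125 steps of its class computed alike show +0.1 kcal/mol in the median for that change, eight of ten between -1.9 kcal/mol and +3.1 kcal/mol: this step lies inside that span.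
A small median move, +0.1 kcal/mol: the allowance is what to mind; for a next step computed alike expect the barrier at ωB97M-V/def2-TZVP within 3.0 kcal/mol of its barrier at B3LYP-D3(BJ)/def2-SVP plus the class's median: the sum lay that near in eight of ten or more of the steps counted.
Left as it stands, this step's 64.9 kcal/mol at B3LYP-D3(BJ)/def2-SVP lies 1.0 kcal/mol from its barrier at ωB97M-V/def2-TZVP; the class's median added gives a sum of 65.0 kcal/mol, 0.9 kcal/mol away: within the allowance.
The 125 steps counted include this step.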